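A: Here is the step as drawn: `CCC(=O)[c:11]1[c:4]([O:9][CH2:1][CH:7]=[CH2:5])cc[cH:2][cH:10]1>>CCC(=O)[C@@:11]1([CH2:5][CH:7]=[CH2:1])[C:4](=[O:9])C=C[CH:2]=[CH:10]1`. On the left, C11 carries a propanoyl group, and its ring neighbour C4 carries O9. O9 holds the allyl chain at C1, and the other end of that chain, C5, is a terminal methylene.

B: And on the right?

A: C11 carries the propanoyl group and the allyl chain, now bound through C5. C4 and O9 form a ketone. C11-C5 forms and O9-C1 breaks. C4-O9 rises to a double bond. C1-C7 rises to a double bond, and C7-C5 drops to a single bond.

B: What class of step is that?

A: As drawn, from left to right, this step is a Claisen-type [3,3]-sigmatropic rearrangement of an allyl vinyl or allyl aryl ether, sulfide or amine.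

B: Where was the geometry found?

A: The saddle point and the minima on both sides were optimised at B3LYP-D3(BJ)/def2-SVP. At the saddle point, six of the eight labelled atoms form a ring, in a chair. Every other level is a single point on those geometries.

B: Two questions, then. How high is the barrier at that level, and how far does the number differ at the others?

A: Unless something else is named, an energy here is an electronic energy at B3LYP-D3(BJ)/def2-SVP in the gas phase and a barrier is counted from the reactant at its lowest located minimum. The calculation places the step at a 31.7 kcal/mol barrier above the reactant at its lowest located minimum, in electronic energy at B3LYP-D3(BJ)/def2-SVP in the gas phase. For the two ends it has a reaction energy that comes to 13.5 kcal/mol between the reactant and the product, each at its lowest located minimum, in electronic energy at B3LYP-D3(BJ)/def2-SVP in the gas phase.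

B: Change the basis set alone. What does B3LYP-D3(BJ)/def2-TZVP give?

A: This level gives a 29.6 kcal/mol barrier above the reactant at its lowest located minimum, in electronic energy at B3LYP-D3(BJ)/def2-TZVP//B3LYP-D3(BJ)/def2-SVP in the gas phase. The two ends stand at a reaction energy that comes to 12.0 kcal/mol between the reactant and the product, each at its lowest located minimum, in electronic energy at B3LYP-D3(BJ)/def2-TZVP//B3LYP-D3(BJ)/def2-SVP in the gas phase. From B3LYP-D3(BJ)/def2-SVP to B3LYP-D3(BJ)/def2-TZVP//B3LYP-D3(BJ)/def2-SVP the barrier, counted from the reactant at its lowest located minimum, falls by 2.1 kcal/mol; both barriers are in electronic energy in the gas phase.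

B: Now another functional, one basis set at a time. What of ωB97X-D/def2-SVP?

A: There the step stands at a 39.3 kcal/mol barrier above the reactant at its lowest located minimum, in electronic energy at ωB97X-D/def2-SVP//B3LYP-D3(BJ)/def2-SVP in the gas phase, with a reaction energy that comes to 12.3 kcal/mol between the reactant and the product, each at its lowest located minimum, in electronic energy at ωB97X-D/def2-SVP//B3LYP-D3(BJ)/def2-SVP in the gas phase. From B3LYP-D3(BJ)/def2-SVP to ωB97X-D/def2-SVP//B3LYP-D3(BJ)/def2-SVP the barrier, counted from the reactant at its lowest located minimum, rises by 7.6 kcal/mol; both barriers are in electronic energy in the gas phase.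

B: And ωB97X-D/def2-TZVP?

A: That level has a 37.5 kcal/mol barrier above the reactant at its lowest located minimum, in electronic energy at ωB97X-D/def2-TZVP//B3LYP-D3(BJ)/def2-SVP in the gas phase, with a reaction energy that comes to 11.0 kcal/mol between the reactant and the product, each at its lowest located minimum, in electronic energy at ωB97X-D/def2-TZVP//B3LYP-D3(BJ)/def2-SVP in the gas phase. From B3LYP-D3(BJ)/def2-SVP to ωB97X-D/def2-TZVP//B3LYP-D3(BJ)/def2-SVP the barrier, counted from the reactant at its lowest located minimum, rises by 5.8 kcal/mol; both barriers are in electronic energy in the gas phase.

B: What does M06-2X/def2-TZVP give?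

A: It gives a 38.3 kcal/mol barrier above the reactant at its lowest located minimum, in electronic energy at M06-2X/def2-TZVP//B3LYP-D3(BJ)/def2-SVP in the gas phase, with a reaction energy that comes to 13.8 kcal/mol between the reactant and the product, each at its lowest located minimum, in electronic energy at M06-2X/def2-TZVP//B3LYP-D3(BJ)/def2-SVP in the gas phase. From B3LYP-D3(BJ)/def2-SVP to M06-2X/def2-TZVP//B3LYP-D3(BJ)/def2-SVP the barrier, counted from the reactant at its lowest located minimum, rises by 6.6 kcal/mol; both barriers are in electronic energy in the gas phase.

B: That leaves PBE0-D3(BJ)/def2-TZVP.

A: Here the calculation has a 33.5 kcal/mol barrier above the reactant at its lowest located minimum, in electronic energy at PBE0-D3(BJ)/def2-TZVP//B3LYP-D3(BJ)/def2-SVP in the gas phase, with a reaction energy that comes to 12.4 kcal/mol between the reactant and the product, each at its lowest located minimum, in electronic energy at PBE0-D3(BJ)/def2-TZVP//B3LYP-D3(BJ)/def2-SVP in the gas phase. From B3LYP-D3(BJ)/def2-SVP to PBE0-D3(BJ)/def2-TZVP//B3LYP-D3(BJ)/def2-SVP the barrier, counted from the reactant at its lowest located minimum, rises by 1.8 kcal/mol; both barriers are in electronic energy in the gas phase.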